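`COC[C@H](C)[c:3]1[n:6][s:8][c:5](=O)[o:2]1>>COC[C@H](C)[C:3]#[N+:6][S-:8].O=[C:5]=[O:2]`

`COC(OC)[C@H](C)[c:3]1[n:6][s:8][c:5](=O)[o:2]1>>COC(OC)[C@H](C)[C:3]#[N+:6][S-:8].O=[C:5]=[O:2]`

As drawn, from left to right, either reaction is a loss of carbon dioxide from a 1,3,4-oxathiazol-2-one to a nitrile sulfide.

One thing differs between the two structures: the outer side-chain carbon carries one methoxy group and two hydrogens in the methoxymethyl member, and two methoxy groups and one hydrogen in the dimethoxymethyl member. Everything else is drawn alike. Each reactant is a five-membered heterocycle with a carbonyl group in the ring. Going round that ring from the side chain: C3, N6, S8, C5, O2, then back to C3. C5 also carries the exocyclic oxygen. The side chain hangs on C3, and its attached carbon is a stereocentre with a hydrogen and a methyl group. The outer carbon is bonded to that stereocentre. The change therefore sits further off, on the carbon two bonds from C3, and neither on a reacting atom nor next to one.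

In both reactions C3-O2 breaks and S8-C5 breaks, which opens the ring. C5-O2 rises to a double bond. C3-N6 is drawn as a triple bond in the product. One product is carbon dioxide, made of C5, O2 and the exocyclic oxygen. The other is the side chain on a linear C3, N6, S8 unit, with a formal positive charge on N6 and a formal negative charge on S8.

For either member a barrier is the height above the reactant at its lowest located minimum; a gap is called only where it is larger than 1.0 kcal/mol; all barriers here are electronic energies from one level, B3LYP-D3(BJ)/def2-SVP; the geometries come from the gas phase for both media.

The barriers in the gas phase are 32.2 kcal/mol for the methoxymethyl member and 31.0 kcal/mol for the dimethoxymethyl member: the dimethoxymethyl member has the lower one, by 1.2 kcal/mol.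

In a conductor-like polarizable continuum model of toluene the barrier is 31.7 kcal/mol for the methoxymethyl member and 30.5 kcal/mol for the dimethoxymethyl member, a gap of 1.2 kcal/mol with the dimethoxymethyl member as the lower.

From the gas phase to the conductor-like model of toluene the methoxymethyl member's barrier moves by -0.5 kcal/mol and the dimethoxymethyl member's by -0.5 kcal/mol: taken as the dimethoxymethyl member's barrier less the methoxymethyl member's, the gap is -1.2 kcal/mol before the change and after, no move to the tenth.

Over 189 counted pairs, made of 157 reactions of this class, a barrier's move has a median size of 0.5 kcal/mol, a gap's move one of 0.3 kcal/mol, and eight of ten gaps move by no more than 0.6 kcal/mol; the order that is called in the gas phase, in 73 pairs, stands in the conductor-like model of toluene in 63, is turned round in none and is too close to call in 10; this pair is among those counted.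

Should a further pair of this class come up, take the gap in the gas phase as the estimate of the gap in the conductor-like model of toluene, usually to within 0.6 kcal/mol; the barriers themselves move somewhat further: 0.5 kcal/mol in the median against 0.3 kcal/mol, less than twice as far; none of these numbers says how accurate the continuum model is.

This pair's own move of the gap, 0.0 kcal/mol, lies within the 0.6 kcal/mol of eight in ten; and the order stands: the lower barrier is the dimethoxymethyl member's in the gas phase and in the conductor-like model of toluene.

How often such an estimate holds was counted on some computed cases of the class; for further cases it may hold less often.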